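Student: What do these two ketenes turn into, and which bonds are new on the product side?

Tutor: Let us read the groups on the reacting atoms from the drawing: `CC(C)(C)[CH:7]=[C:5]=O.O=[C:1]=[CH:3]Cl>>CC(C)(C)[C@H:7]1[C:5](=O)[C@H:3](Cl)[C:1]1=O`. As drawn, from left to right, this step is a [2+2] cycloaddition of two ketenes to a cyclobutane-1,3-dione. In `CC(C)(C)[CH:7]=[C:5]=O`, C7 carries a tert-butyl group and one hydrogen, and a double bond joins it to C5, which bears a doubly bonded oxygen. In `O=[C:1]=[CH:3]Cl`, C3 carries a chlorine atom and one hydrogen, and a double bond joins it to C1, which also bears a doubly bonded oxygen. The product, `CC(C)(C)[C@H:7]1[C:5](=O)[C@H:3](Cl)[C:1]1=O`, is one molecule built on a four-membered carbon ring. Two bonds form. C7-C1 joins the carbon bearing the tert-butyl group to the oxygen-bearing carbon of the chlorinated ketene, and C5-C3 joins the other oxygen-bearing carbon to the carbon bearing chlorine. No bond is gone entirely: C7-C5 drops to a single bond, and C3-C1 drops to a single bond. C7 and C3 are stereocentres in the product as drawn, and C5 and C1 are its two ketone carbons.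

A reaction energy is the difference between the separate, relaxed molecules of the two sides; electronic energies in the gas phase are used throughout; the geometries come from B3LYP-D3(BJ)/def2-SVP and stay the same at both levels. From B3LYP/def2-SVP to B3LYP-D3(BJ)/def2-SVP this step's reaction energy goes from -27.0 kcal/mol to -33.9 kcal/mol: a shift of -6.9 kcal/mol. Among the 52 steps counted for this class, the same change of level shifts the reaction energy by -7.3 kcal/mol in the median, by -7.9 kcal/mol to -5.2 kcal/mol in eight of ten; this step is not among those counted; it lies inside that span. On a further step of the class, the reaction energy at B3LYP-D3(BJ)/def2-SVP is estimated as the one at B3LYP/def2-SVP less 7.3 kcal/mol; the margin is 2.1 kcal/mol, as far as that span reaches from the median; the margin is on the shift between the two levels alone, not on how accurate either level is. On this step: -27.0 kcal/mol less 7.3 kcal/mol gives -34.3 kcal/mol, where B3LYP-D3(BJ)/def2-SVP gives -33.9 kcal/mol; the difference, 0.4 kcal/mol, is inside the margin.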